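We begin at the reactant end of the path, with the two molecules drawn side by side on the board and every bond as the drawing gives it. Here is the whole step, read from left to right: `CC/[CH:5]=[N+:9](/C)[O-:4].O=C/[CH:2]=[CH:6]/C(F)(F)F>>CC[C@H:5]1[N:9](C)[O:4][C@@H:6](C(F)(F)F)[C@@H:2]1C=O`.

The step drawn here, read from left to right, is a 1,3-dipolar cycloaddition of a nitrone to an alkene.

Take the nitrone, `CC/[CH:5]=[N+:9](/C)[O-:4]`. C5 carries an ethyl group and one hydrogen, and it is double-bonded to N9. N9 carries a methyl group and a formal positive charge, and it is bonded to O4, which carries a formal negative charge. Now the alkene, `O=C/[CH:2]=[CH:6]/C(F)(F)F`. C2 and C6 share the double bond. C2 carries the formyl group, C6 carries the trifluoromethyl group, and each of the two has one hydrogen.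

Now the right-hand side, `CC[C@H:5]1[N:9](C)[O:4][C@@H:6](C(F)(F)F)[C@@H:2]1C=O`. The product as drawn holds a five-membered ring, and no formal charge remains anywhere in it. Walking round that ring we meet C5, N9, O4, C6 and C2, and the walk closes from C2 back to C5. Two bonds form: C5-C2 and O4-C6. In the same step C5-N9 drops to a single bond, and C2-C6 drops to a single bond. Three ring atoms, C5, C6 and C2, carry a stereo mark in the drawing.

We now set out along the path, and we fix our terms: unless something else is named, barriers are counted from the complex of the two partners and given in electronic energy, in the gas phase, at B3LYP-D3(BJ)/def2-SVP. By bond order is meant the Wiberg bond order in the IAO basis.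

Our eyes go to C5 and C2, and to O4 and C6: at 2% of the stretch of the path in which the bonds change, the electronic energy at B3LYP-D3(BJ)/def2-SVP in the gas phase is 1.9 kcal/mol above the complex of the two partners, with C5-C2 at 2.83 Å (bond order 0.05), O4-C6 at 2.36 Å (0.13).

How high does the path climb? The calculation gives a 9.3 kcal/mol barrier in electronic energy above the complex of the two partners at B3LYP-D3(BJ)/def2-SVP in the gas phase. Right beside it stands a 10.2 kcal/mol barrier in electronic energy above the complex of the two partners at ωB97M-V/def2-TZVP//B3LYP-D3(BJ)/def2-SVP in the gas phase.

The transition state in the calculation is endo and s-cis, with the formyl group as the reference for endo, and with the oxygen of that carbonyl group on the same side of its bond to C2 as the double bond C2-C6.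

Where does the transition state lie, and where do C5-C2 and O4-C6 stand there? At 53% of the stretch of the path in which the bonds change, the electronic energy at B3LYP-D3(BJ)/def2-SVP in the gas phase is 9.3 kcal/mol above the complex of the two partners, with C5-C2 at 2.29 Å (bond order 0.32), O4-C6 at 1.86 Å (0.50).

The path goes on beyond the point at 53% of that stretch: the energy there is still 28.1 kcal/mol above the minimum at the product end of the path. The whole step carries a -18.8 kcal/mol reaction energy in electronic energy between the minima at the two ends of the path at B3LYP-D3(BJ)/def2-SVP in the gas phase.

How far have the two forming bonds come at the transition state? Early or late is judged here by the bond orders: on average the two forming bonds have come 41% of their way at the transition state (early under 40%, late over 60%), which makes it central; the place on the way, in per cent of the stretch, is a second measure.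

The path runs in one stage.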